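`C=[C:2](/[CH:7]=[CH:4]\O)[C:6](C)(C)[CH3:9]`

Which bonds have to be made and broken here, C4-H9, C9-H9 or C6-C2? Read them off `C=[C:2](/[CH:7]=[CH:4]\O)[C:6](C)(C)[CH3:9]>>C[C:6](C)=[CH2:9].C=[C:2]=[CH:7][CH2:4]O`. What changes in this step is this: a carbon-hydrogen bond forms, a carbon-carbon bond breaks, a carbon-hydrogen bond breaks, two carbon-carbon single bonds become double bonds and a carbon-carbon double bond becomes a single bond; the class of this step holds steps that start from one molecule, taken from two public data sets and computed anew, that share one pattern of such changes with it. Of a structure only the changing bonds, and which of them have an atom in common, decide on membership; 10 non-hydrogen atoms is the largest member's size.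

C4-H9 is the one bond to make, and C9-H9 and C6-C2 are the two to break. What is the reactant, `C=[C:2](/[CH:7]=[CH:4]\O)[C:6](C)(C)[CH3:9]`? It is a conjugated diene with an enol at one end: C4 carries the hydroxyl group and one hydrogen, and is double-bonded to C7. C7 carries one hydrogen and is joined by a single bond to C2. C2 carries a terminal methylene group through a double bond and a tert-butyl group through C6. What sits at C6? You find two methyl groups and C9, a third methyl carbon, with H9 among its three hydrogens. Which atoms take part? At the saddle point C4, C7, C2, C6, C9 and H9 form a ring of six atoms. What comes out? You get two molecules, `[CH2:9]=[C:6](C)C` and `C=[C:2]=[CH:7][CH2:4]O`. One is isobutene: C6-C9 rises to a double bond, with two methyl groups on C6 and two hydrogens on C9. The other is an allene: C2-C7 rises to a double bond, C4-C7 drops to a single bond, and C4 now bears the former H9, a second hydrogen and the hydroxyl group.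

Electronic energies in the gas phase, barriers from the minimum at the reactant end of the path; both levels on geometries from B3LYP-D3(BJ)/def2-SVP. -0.5 kcal/mol: by so much this step's barrier moves from B3LYP/def2-SVP, 72.7 kcal/mol, to B3LYP-D3(BJ)/def2-SVP, 72.2 kcal/mol. Over 50 steps of the class, computed alike, that change has a median of -1.0 kcal/mol; its middle eight tenths run from -1.5 kcal/mol to -0.2 kcal/mol: this step lies inside that span. What carries over to a next step computed alike is the barrier at B3LYP/def2-SVP plus the class's median, with an allowance of 0.8 kcal/mol, as an estimate of the barrier at B3LYP-D3(BJ)/def2-SVP: in the class itself that held for eight of ten or more of the steps. With nothing added this step's barriers at B3LYP/def2-SVP and at B3LYP-D3(BJ)/def2-SVP lie 0.5 kcal/mol apart; adding the median gives 71.7 kcal/mol and leaves 0.5 kcal/mol: within the allowance. The 50 steps counted include this step.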